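Case A `N#Cc1ccc(Cn2cncc2Cn2ccc3c2c[cH:3][c:8](-[c:6]2[cH:2]ccc4ccc[cH:4][c:9]42)[c:5]3[C:1]#N)cc1` is built around an indole whose benzene ring is joined at C8, through a single bond, to C6 of a naphthalene. The indole nitrogen leads through a methylene link to an imidazole, and a further methylene link runs from that imidazole to a benzene ring with a cyano group at its para position. Case B `S=c1[nH]c(-c2ccc3c(c2)CCCC3)[cH:15][c:12](-[c:11]2[c:16]3[cH:18]cccc3[nH][cH:17]2)[c:13]1C#[N:20]` is built around a pyridinethione ring, with a hydrogen on its ring nitrogen, joined at C12, through a single bond, to C11 in the pyrrole ring of an indole. The ring carbon beside that nitrogen bears a tetrahydronaphthalene group, attached through its aromatic ring.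

In each the step is the passage of two joined aromatic rings through a common plane. An answer begins with the atoms that flank each axis, as these atoms slide past one another during the passage. Around C8-C6 of case A, C5 bears a cyano group, C3 bears a hydrogen, C9 belongs to a fused ring and C2 bears a hydrogen, and around C12-C11 of case B, C16 belongs to a fused ring, C17 bears a hydrogen, C13 bears a cyano group and C15 bears a hydrogen. A neural network potential named OrbMol v2 gave both geometries and energies. Alike in the drawings, then, is the pattern of neighbours at each axis. What differs is the ring at the far end of the axis: C6 lies in a benzene ring of the naphthalene, whereas C11 lies in a pyrrole ring. The surroundings differ too: C9 is bonded to a ring carbon bearing H4, and C16 to a ring carbon bearing H18, while C5 is bonded to a fusion carbon of the indole, and C13 to the thione carbon. The molecules differ in more than the groups beside the axis. The imidazole arm of case A and the tetrahydronaphthalene group of case B stand apart from the axis in the drawings. Each account below follows the outset, the top and the finish, with atoms named by their labels.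

Which atoms meet as the rings pass? At the top C5 of case A faces C2 and C3 faces C9. How far do the rings turn? The angle between the two ring planes of case A reads 12° at the top, against about 55° at the outset and about 60° at the finish. At the top the dihedral angle C5-C8-C6-C9 of case A comes to 165°. What stands between the flanking atoms at that moment? Where C5 of case A passes C2, the nearest approach is C1···H2 at 2.11 Å, and at the top, where C3 of case A meets C9, H3···H4 is down to 1.66 Å. At the outset C8-C6 of case A is 1.49 Å, at the top 1.50 Å, at the finish 1.49 Å, and at the outset the angle C3-C8-C6 of case A is 120°, at the top 123°, at the finish 120°. Barriers start from the starting form, as gas-phase electronic energy. This passage requires a climb of 18.6 kcal/mol to the saddle point for case A. A single starting conformer stands behind each barrier. End minus start of case A comes to 0.9 kcal/mol, and the two count as level. The potential stands in for ωB97M-V/def2-TZVPD.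

The same questions now go to the other drawing. Which atoms meet here? At the top C13 of case B faces C17 and C15 faces C16. How far do these rings turn? The angle between the two ring planes of case B is about 35° at the outset, 1° at the top and about 35° at the finish. At the top the torsion C13-C12-C11-C16 of case B comes to 180°. Which contacts mark each edge? Where C13 of case B passes C17, the nearest approach is N20···H17 at 2.27 Å, and on the edge where C15 of case B faces C16, the closest contact at the top is H15···H18 at 1.74 Å. C12-C11 of case B stays at 1.46 Å throughout, and the angle C12-C11-C17 of case B moves from 127° through 126° at the top to 127°. This passage, too, has its price, namely a barrier of 3.5 kcal/mol for case B. One saddle point was found per molecule, and others may exist. The end of case B lies at 0.1 kcal/mol against the start, which counts as level. From case B to case A the barrier goes up by 15.1 kcal/mol.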